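`O=c1o[cH:6][cH:9][cH:7][cH:3]1.C/[CH:5]=[CH:2]/C>>C[C@@H:5]1[C@H:3]2C(=O)O[C@H:6]([CH:9]=[CH:7]2)[C@H:2]1C`

`O=c1o[cH:6][cH:9][cH:7][cH:3]1.CS/[CH:5]=[CH:2]/C>>CS[C@@H:5]1[C@H:3]2C(=O)O[C@H:6]([CH:9]=[CH:7]2)[C@H:2]1C`

Each of the two reactions drawn here, read from left to right, is a Diels-Alder reaction of a 2-pyrone with an alkene.

The single change between the two structures stands on C5, an atom that gains a bond: the methyl member carries a methyl group there, the methylthio member a methylthio group, bound through its sulfur. The pyrone is a six-membered ring of five carbons and one oxygen, with a carbonyl group on the ring carbon next to that oxygen. Its four remaining ring carbons make a chain, C3, C7, C9, C6, with C3 bonded to the carbonyl carbon and C6 to the ring oxygen; C3-C7 and C9-C6 are drawn double. The alkene partner has the double bond C5-C2, and C2 bears a methyl group in both members; the two substituents are drawn trans. Two bonds form, C3-C5 and C6-C2, and no bond is drawn as breaking. C3-C7, C9-C6 and C5-C2 each drop to a single bond, and C7-C9 rises to a double bond. Each product is a bridged bicyclic lactone with three bridges of two atoms each: one holds the ester group, one the new double bond, and one the two carbons of the former alkene, with the methyl or methylthio group on it.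

Two barriers that lie 1.0 kcal/mol or less apart count as too close to call; both levels are asked on one set of geometries, optimised at B3LYP-D3(BJ)/def2-SVP; for either member a barrier is the height above the separated molecules; every barrier below is an electronic energy in the gas phase. At B3LYP-D3(BJ)/def2-SVP the calculation gives 17.9 kcal/mol for the methyl member and 14.1 kcal/mol for the methylthio member; between the two lies a gap of 3.8 kcal/mol, the methylthio member being the lower. At B3LYP-D3(BJ)/def2-TZVP one finds a barrier of 21.7 kcal/mol for the methyl member and of 17.9 kcal/mol for the methylthio member, a gap of 3.8 kcal/mol with the methylthio member as the lower. With the change of level the methyl member's barrier moves by +3.8 kcal/mol and the methylthio member's by +3.8 kcal/mol; the gap, the methylthio member's barrier less the methyl member's, stays at -3.8 kcal/mol: no move, to the tenth. Among 178 counted pairs that 125 reactions of the class form, the median size of a barrier's move is 4.0 kcal/mol, that of a gap's move 0.4 kcal/mol; 0.9 kcal/mol or less holds for eight of ten gaps; the order that is called at B3LYP-D3(BJ)/def2-SVP, in 128 pairs, stands at B3LYP-D3(BJ)/def2-TZVP in 116, is turned round in 1 and is too close to call in 11; this pair is one of those counted. As for a further pair of this class, the gap at B3LYP-D3(BJ)/def2-SVP stands for the gap at B3LYP-D3(BJ)/def2-TZVP, give or take 0.9 kcal/mol in eight cases of ten; against a gap's 0.4 kcal/mol, a barrier's own median move is 4.0 kcal/mol: twice as much or more; none of these numbers says how accurate either level is. The gap of this pair moves by 0.0 kcal/mol, which lies within the 0.9 kcal/mol of eight in ten; the order of the two holds, with the methylthio member the lower at B3LYP-D3(BJ)/def2-SVP as at B3LYP-D3(BJ)/def2-TZVP.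

How often such an estimate holds was counted on some computed cases of the class; for further cases it may hold less often.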